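What the forecaster could see: two structures, the bonds that change, the level, the medium and what was asked. What it could not see: any number from the calculation. These notes start where it started, from the drawings.

Partner A is `C[C:7](Cl)=[C:2]=O`, which bears C2 and C7, and partner B is `[O:1]=[CH:9]C(F)F`, which bears O1 and C9. C7 carries a methyl group and a chlorine and is double-bonded to C2, which also carries the ketene oxygen. C9 carries a difluoromethyl group and a hydrogen and is double-bonded to O1. The bonds that form are C7-C9 and C2-O1. C7-C2 drops to a single bond, and C9-O1 drops to a single bond. The product is drawn with a four-membered ring.

Now the forecast, in short. The forecaster reasoned that C2 was highly electrophilic because it sat between the oxygen and C7. It reasoned that O1 would be the nucleophilic end of partner B and that C9 would be the electrophilic end. The forecaster expected C2-O1 to be well formed at the transition state, and it expected C7-C9 to stay long. The forecaster argued that the chlorine on C7 would make C7 a poorer nucleophile toward C9 and would stretch that distance. The forecaster reasoned that the difluoromethyl group would make O1 a weaker donor and C9 a better acceptor. That effect was thought to compensate in part. The barrier was thought to come from closing a four-membered ring with twisted orbital overlap. The forecaster concluded that the transition state would be central.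

Now the calculation. Along the path the bonds change in one stage, and the saddle point has a single imaginary frequency of 462i cm-1. Taking the carbon-carbon contact, the optimised structure has C7-C9 at 2.13 Å at the transition state. The forecast of 2.35 Å for C7-C9 was 0.22 Å too long. On the carbon-oxygen side the same structure has C2-O1 at 2.06 Å. The forecast of 1.85 Å for C2-O1 was 0.21 Å too short. For scale, the closed ring carries C7-C9 at 1.55 Å at the product end of the path and C2-O1 at 1.37 Å. In the imaginary mode the two contacts share the motion: C7-C9 makes up 32% of the stretching of the two forming bonds in the imaginary mode, and C2-O1 makes up 68% of the stretching of the two forming bonds in the imaginary mode.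

Lengths alone leave the electronic side open, so a convention goes here. One note for later reading: by bond order is meant the Wiberg bond order in the IAO basis, by charge the IAO charge, at B3LYP-D3(BJ)/def2-SVP. The two new bonds come with a C7-C9 bond order of 0.35 at the transition state and a C2-O1 bond order of 0.25. The two bonds drawn double in the partners carry a C7-C2 bond order of 1.30 and a C9-O1 bond order of 1.45. How far have the two new bonds come? C7-C9 has covered 36% of the way to its product bond order, and C2-O1 has covered 24% of the way to its product bond order. On average the two forming bonds stand at 30% of their change in bond order. The blind forecast that the transition state would be central does not hold: this is an early transition state.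

Next, the flow of electrons between the molecules. Partner A has given up 0.18 e of charge at the transition state, and partner B has taken up 0.18 e of charge at the transition state. O1 starts with a charge of -0.35 e on O1 at the reactant end of the path and then has a charge of -0.47 e on O1 at the transition state. C2 starts with a charge of 0.40 e on C2 at the reactant end of the path and then has a charge of 0.47 e on C2 at the transition state. The frontier orbitals of the separate partners include the HOMO of partner A at -6.2 eV at B3LYP-D3(BJ)/def2-SVP and the LUMO of partner B at -1.9 eV at B3LYP-D3(BJ)/def2-SVP. The gap from the HOMO of partner A to the LUMO of partner B at B3LYP-D3(BJ)/def2-SVP, 4.3 eV, is smaller than the gap from the HOMO of partner B to the LUMO of partner A at B3LYP-D3(BJ)/def2-SVP, 6.0 eV.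

Energies last. What follows is electronic energy at ωB97M-V/def2-TZVP on geometries from B3LYP-D3(BJ)/def2-SVP in the gas phase wherever nothing else is named, with each barrier counted from the complex of the two partners. Across the whole step the calculation has a reaction energy in electronic energy between the minima at the two ends of the path at ωB97M-V/def2-TZVP//B3LYP-D3(BJ)/def2-SVP in the gas phase that comes to -38.8 kcal/mol. The price of reshaping each partner comes next: the electronic distortion energy of partner B at B3LYP-D3(BJ)/def2-SVP in the gas phase, 7.7 kcal/mol, is smaller than that of partner A, 16.8 kcal/mol. The balance at the saddle point runs like this: the 16.8 kcal/mol of electronic energy to distort partner A, the 7.7 kcal/mol of electronic energy to distort partner B and the electronic interaction energy of -8.4 kcal/mol between them add up to the barrier of 16.1 kcal/mol in electronic energy above the separated molecules at B3LYP-D3(BJ)/def2-SVP in the gas phase. The final energy in these notes is a barrier in electronic energy above the complex of the two partners at ωB97M-V/def2-TZVP//B3LYP-D3(BJ)/def2-SVP in the gas phase that comes to 23.4 kcal/mol. The blind forecast of 27.0 kcal/mol for the barrier in electronic energy above the complex of the two partners at ωB97M-V/def2-TZVP//B3LYP-D3(BJ)/def2-SVP in the gas phase was 3.6 kcal/mol too high.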